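`COC(=O)[C:8](/[CH:3]=[CH:4]/C(OC)OC)=[N+:2]=[N-:6]`

The diazo carbon C8 carries a methyl ester group and an alkene, and it holds no hydrogen. N2 is bonded to C8, and N6 stands at the end of the diazo unit. The alkene runs from C3, which is bonded to C8, to C4, which carries a dimethyl acetal group: two methoxy groups on one carbon. C3 and C4 each hold one hydrogen, and the double bond is drawn trans, with C8 and the acetal carbon on opposite sides. The reaction as drawn is `COC(=O)[C:8](/[CH:3]=[CH:4]/C(OC)OC)=[N+:2]=[N-:6]>>COC(=O)[C:8]1=[CH:3][C@@H:4](C(OC)OC)[N:6]=[N:2]1`. Both sides hold the same atoms, so the step is an isomerisation, and both nitrogens stay in the molecule. The product has one ring of five atoms, which run C8, C3, C4, N6, N2 around the ring. The new C4-N6 bond closes this ring, joining the end of the diazo unit to the alkene carbon that bears the acetal group. C8-N2 and C4-C3 drop to single bonds and C3-C8 rises to a double bond, so the alkene of the product lies inside the ring, next to the ester group. The ester group stays on C8, now a ring carbon bonded to N2. The acetal group stays on C4, now a stereocentre bonded to N6, whereas the reactant has no stereocentre. In the drawn reactant N2 bears a formal positive charge and N6 a formal negative one; the drawn product bears no formal charges. How high is the barrier to this ring closure?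

Energies are electronic, at B3LYP-D3(BJ)/def2-SVP; the barrier is counted from the minimum at the reactant end of the path; each number in a solvent rests on single points at the gas-phase geometries and is set against the gas phase; 0.5 kcal/mol or less counts as about the same. The calculation gives this ring closure a barrier of 28.8 kcal/mol in the gas phase. In the conductor-like model acetonitrile lowers the barrier by 0.6 kcal/mol and toluene lowers it by 0.4 kcal/mol: the second counts as about the same as in the gas phase. In SMD acetonitrile lowers the barrier by 1.3 kcal/mol and toluene lowers it by 0.6 kcal/mol. For acetonitrile SMD leaves the barrier 0.7 kcal/mol below the conductor-like model's, the larger of the two gaps between the models. The charges are IAO charges. The labelled atoms are the diazo carbon C8, the alkene carbons C3 and C4, and the diazo nitrogens N2 and N6; at them C4-N6 forms, C3-C8 rises to a double bond, C4-C3 and C8-N2 drop to single bonds, and N2-N6 is drawn as a double bond on both sides. Signs aside, the labelled atoms bear 0.31 e less charge at the transition state than at the reactant end of the path. Take 100 steps computed alike whose labelled atoms bear over 0.10 e less charge, signs aside, at the transition state: acetonitrile in the conductor-like model lowers the barrier in 31 of them, leaves it about the same in 36 and raises it in 33; this step is among the 31 with the lower barrier; in SMD acetonitrile lowers this step's barrier.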